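In `C/[CH:7]=[CH:3]/[CH2:4][B:9](C)C>>C[C@H:7]([CH:3]=[CH2:4])[B:9](C)C`, B9-C7 forms. B9-C4 breaks in the same step. The step drawn here, read from left to right, is a 1,3-borotropic shift of an allylboron compound. The reactant is a neutral, open-chain molecule with a backbone of four carbon atoms: a methyl carbon, C7, C3 and C4. The boron atom B9 carries three carbon substituents, namely two methyl groups and the methylene carbon C4. C4 is singly bonded to C3, and C3 is joined to C7 by a double bond drawn trans. The substituents on that double bond are the methylene carbon C4 on C3 and a methyl group on C7. C3 and C7 each carry one hydrogen, and C4 carries two. In the reactant, B9 and C7 stand three bonds apart, linked through C4 and C3. The two changes at boron are accompanied by two changes in the carbon backbone: C3-C7 drops to a single bond and C4-C3 rises to a double bond. The four backbone carbon atoms remain linked in the same sequence, and each keeps its hydrogens. The two methyl groups on B9 and the methyl group on C7 also stay on those atoms. What is new in the product `[CH2:4]=[CH:3][C@@H:7](C)[B:9](C)C` is a terminal vinyl group, made up of C3 and C4, and a bond from boron to C7. C7 now bears B9, a methyl group, a hydrogen and C3, and it is a stereocentre, drawn as one configuration. Geometries from B3LYP-D3(BJ)/def2-SVP; on them electronic energies in the gas phase, barriers from the reactant at its lowest located minimum. The barrier of this step: 15.3 kcal/mol at B3LYP-D3(BJ)/def2-SVP; 17.0 kcal/mol at B3LYP-D3(BJ)/def2-TZVP; the move, +1.7 kcal/mol. For that change the class's median is +2.2 kcal/mol over 49 steps computed alike; eight of ten lie between +1.6 kcal/mol and +2.6 kcal/mol; this step lies inside that span. What to allow for on a next step of this class computed alike: 0.6 kcal/mol around the barrier at B3LYP-D3(BJ)/def2-SVP with the class's median added, as in eight of ten or more of these steps. For this step too the sum came within the allowance: 17.5 kcal/mol, 0.5 kcal/mol from its barrier at B3LYP-D3(BJ)/def2-TZVP; taken as it is, the barrier at B3LYP-D3(BJ)/def2-SVP misses that at B3LYP-D3(BJ)/def2-TZVP by 1.7 kcal/mol; this step is itself among the 49 steps counted.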